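`COC(=O)C[N+:3](=[CH2:5])[O-:7].C/[CH:1]=[CH:8]\CC#N`

C5-C8 and O7-C1 are the two bonds I have to make, and here is the reaction I make them in: `COC(=O)C[N+:3](=[CH2:5])[O-:7].C/[CH:1]=[CH:8]\CC#N>>COC(=O)C[N:3]1[CH2:5][C@H:8](CC#N)[C@H:1](C)[O:7]1`. I read the nitrone side. C5 is the methylene end, bonded to N3. N3 also carries the chain with the ester group, and it holds the positive formal charge. O7 is bonded to N3 and holds the negative one. Now the alkene side. C1 bears the methyl group. C8 bears the short chain that ends in the cyano group. I pair the ends: C5 with C8, O7 with C1. C5-N3 drops to a single bond. C8-C1 drops to a single bond. The drawn product has a five-membered ring made of N3, C5, C8, C1 and O7, and both formal charges are gone.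

As drawn, from left to right, this step is a 1,3-dipolar cycloaddition of a nitrone to an alkene.

Now the saddle point. The reacting atoms form a ring of five atoms there, and its shape is endo, with the methyl group as the reference. I take this saddle point and the minima on both sides as optimised at B3LYP-D3(BJ)/def2-SVP. The other two levels, M06-2X/6-311+G(d,p) and ωB97M-V/def2-TZVP, are single points on those geometries. I have three questions. How high is the barrier at the geometry's own level? What does each single-point level do to it? What does the reaction energy come to at each level?

Unless the sentence names something else, read every energy as electronic energy at B3LYP-D3(BJ)/def2-SVP in the gas phase and every barrier as measured from the separated molecules.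

I start with the shifts, one level at a time. With B3LYP-D3(BJ)/def2-SVP as the reference, M06-2X/6-311+G(d,p)//B3LYP-D3(BJ)/def2-SVP gives a barrier, counted from the separated molecules, that is 6.6 kcal/mol higher, in electronic energy in the gas phase. On to the second single point. With B3LYP-D3(BJ)/def2-SVP as the reference, ωB97M-V/def2-TZVP//B3LYP-D3(BJ)/def2-SVP gives a barrier, counted from the separated molecules, that is 8.2 kcal/mol higher, in electronic energy in the gas phase. Now the barriers themselves, in the same order. Keeping the structures of the saddle point and of the minima on both sides as B3LYP-D3(BJ)/def2-SVP gave them, the barrier in electronic energy above the separated molecules in the gas phase is 2.7 kcal/mol at B3LYP-D3(BJ)/def2-SVP, 9.3 kcal/mol at M06-2X/6-311+G(d,p) and 10.9 kcal/mol at ωB97M-V/def2-TZVP.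

That leaves the reaction energies. I begin with the geometry's own level, which gives a reaction energy that comes to -36.8 kcal/mol in electronic energy between the separate, relaxed molecules of the two sides at B3LYP-D3(BJ)/def2-SVP in the gas phase. Next comes a reaction energy that comes to -40.5 kcal/mol in electronic energy between the separate, relaxed molecules of the two sides at M06-2X/6-311+G(d,p)//B3LYP-D3(BJ)/def2-SVP in the gas phase. I close with a reaction energy that comes to -39.1 kcal/mol in electronic energy between the separate, relaxed molecules of the two sides at ωB97M-V/def2-TZVP//B3LYP-D3(BJ)/def2-SVP in the gas phase.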